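`C[N:1]([C:4](c1cccnc1)=[O:8])[SiH:3](C)C>>C/[N:1]=[C:4](\c1cccnc1)[O:8][SiH:3](C)C`

`C[N:1]([CH:4]=[O:8])[SiH:3](C)C>>C/[N:1]=[CH:4]/[O:8][SiH:3](C)C`

Each of the two reactions drawn here, read from left to right, is a 1,3-shift of a silyl group from nitrogen to oxygen.

What stays the same in the 3-pyridyl member and the hydrogen member is the reacting core: an amide whose nitrogen, N1, carries a methyl group and a dimethylsilyl group. The silicon of that group, Si3, holds two methyl groups and one hydrogen. C4 is the carbonyl carbon, double-bonded to O8 and single-bonded to N1. The bond changes are shared by both reactions. Si3-O8 forms and Si3-N1 breaks. N1-C4 rises to a double bond, and C4-O8 drops to a single bond.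

The one group that changes is the group on C4. In the hydrogen member it is a plain hydrogen atom, and the reactant is a formamide. In the 3-pyridyl member it is a pyridine ring, joined to C4 through a ring carbon with one further ring carbon between it and the ring nitrogen. C4 is in neither the bond that forms nor the bond that breaks; it stands next to N1 and O8, the atoms that are. Each product is a silyl imidate: N1 keeps its methyl group, O8 carries the dimethylsilyl group, and C4 keeps its pyridine ring or its hydrogen.

For either member a barrier is the height above the reactant at its lowest located minimum; the barriers are told in electronic energy, in the gas phase; both levels are asked on one set of geometries, optimised at B3LYP-D3(BJ)/def2-SVP; no lower barrier is named where the two lie within 1.0 kcal/mol.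

For the 3-pyridyl member the barrier at B3LYP/def2-SVP is 13.7 kcal/mol, for the hydrogen member it is 19.7 kcal/mol; between the two lies a gap of 6.0 kcal/mol, the 3-pyridyl member being the lower.

At B3LYP-D3(BJ)/def2-SVP one finds a barrier of 14.5 kcal/mol for the 3-pyridyl member and of 20.0 kcal/mol for the hydrogen member; the 3-pyridyl member's is the lower by 5.5 kcal/mol.

With the change of level the 3-pyridyl member's barrier moves by +0.8 kcal/mol and the hydrogen member's by +0.3 kcal/mol; the gap, the hydrogen member's barrier less the 3-pyridyl member's, goes from +6.0 kcal/mol to +5.5 kcal/mol: a move of 0.5 kcal/mol.

Over 244 counted pairs, made of 171 reactions of this class, by size, the median move is 1.0 kcal/mol for a barrier and 0.2 kcal/mol for a gap, and eight gaps of ten move by 0.5 kcal/mol or less; of the 166 pairs whose gap is called at B3LYP/def2-SVP, the order is kept at B3LYP-D3(BJ)/def2-SVP by 157, turned round by none and too close to call for 9; this pair is one of those counted.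

As for a further pair of this class, the gap at B3LYP/def2-SVP stands for the gap at B3LYP-D3(BJ)/def2-SVP, give or take 0.5 kcal/mol in eight cases of ten; a barrier by itself moves by 1.0 kcal/mol in the median, at least twice as far as a gap (0.2 kcal/mol); what is counted is how the change of level carries through a pair, not the error of either level.

The gap of this pair moves by 0.5 kcal/mol, which lies within the 0.5 kcal/mol of eight in ten; the order of the two holds, with the 3-pyridyl member the lower at B3LYP/def2-SVP as at B3LYP-D3(BJ)/def2-SVP.

How often such an estimate holds was counted on some computed cases of the class; for further cases it may hold less often.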